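On seeing `C[CH:5]1C[C:9]1(C)[NH2:1]` and `[O:8]=[CH:7]O`, the forecaster thought of an ene-type rearrangement, one in which the three-membered ring would play the part usually given to a carbon-carbon double bond. What the drawn structures themselves show is this. In the reactants C5 and C9 are two atoms of the three-membered carbon ring, C9 bears a methyl group and the amino nitrogen N1, and H1 is bonded to N1. C7 is the carbonyl carbon of the acid and O8 its carbonyl oxygen. In the single product `[H]/[N:1]=[C:9](/C)C[CH:5](C)[CH:7](O)[OH:8]` the three-membered ring is gone. C7-C5 forms and O8-H1 forms, while C5-C9 breaks and N1-H1 breaks. C9-N1 rises to a double bond, and C7-O8 drops to a single bond.

The forecaster reasoned that opening the ring and the methyl groups would help C5-C9 to loosen. It also reasoned that the lone pair on N1 would assist by steadying positive charge at C9. Against this, the forecaster judged the acid a weak electrophile, and it thought O8 a poor base for taking up a hydrogen from an amine. The amine hydrogen was thought to be hardly acidic, and the rigid ring was expected to constrain the arrangement of the reacting atoms. From these opposing points the forecaster inferred a barrier that should lie above those of activated pericyclic cases and below those of unassisted ring openings. For the geometry, the forecaster argued that carbon-carbon bonding to a weak electrophile would be slow to develop, so that C7-C5 should be long at the saddle point. It expected N1-H1 to be visibly stretched, with H1 placed roughly between N1 and O8. The forecaster reasoned that the step should release some energy while the forming bonds would remain long, so that the transition state should be central.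

The energies are electronic energies at B3LYP-D3/TZVP in the gas phase, each side as the set optimised it, each molecule on its own: the energies and the saddle point come from the RGD1 data set, which assigned the saddle point to this reaction with a trained classifier and reports no path followed from it at a DFT level. Ours are the bond orders (Wiberg, IAO basis) and the IAO charges, at B3LYP-D3(BJ)/def2-SVP on the set's geometries.

At the saddle point the reacting atoms form a ring of six atoms. The review begins with the new carbon-carbon contact, where the optimised structure has C7-C5 at 1.98 Å at the transition state. The forecast of 2.15 Å for C7-C5 was 0.17 Å too long. The same contact carries a bond order of 0.56 for C7-C5, and C7-C5 stands at 58% of its change in bond order. The ring bond that is given up appears as C5-C9 at 2.18 Å, and C5-C9 stands at 75% of its change in bond order.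

The hydrogen is the next question. The calculation places N1-H1 at 1.05 Å. On this bond to hydrogen, the forecast of 1.25 Å for N1-H1 was 0.20 Å too long. Its partner on the oxygen side is found as O8-H1 at 1.76 Å. In shares of change, N1-H1 stands at 18% of its change in bond order, and O8-H1 stands at 14% of its change in bond order. Set against the carbon framework, at the transition state, C7-C5 is further along than N1-H1, and at the transition state, O8-H1 is less advanced than C5-C9. The two bonds that only change their order show a bond order of 1.46 for C9-N1 at the transition state and a bond order of 1.44 for C7-O8.

What can be said of the structure as a whole rests on the four shares: on average the four forming and breaking bonds stand at 41% of their change in bond order. As to where that puts the saddle point, the blind forecast that the transition state would be central holds: the saddle point is central.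

The energies remain. The step comes with a -24.2 kcal/mol reaction energy. The way back meets a reverse barrier above the product that comes to 55.9 kcal/mol. In the forward direction the data set has a 31.8 kcal/mol barrier above the separate reactants. The blind forecast of 36.0 kcal/mol for the barrier was 4.2 kcal/mol too high. A second calculation, at the more reliable ωB97M-V/def2-TZVP//B3LYP-D3(BJ)/def2-SVP and with each molecule at its lowest located minimum, gives this step a forward barrier of 42.9 kcal/mol.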